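The bonds that have to be made in `CC(=O)[C:9]#[N+:8][N-:6]C.C[C@@H](C(F)(F)F)[CH:2]=[O:1]>>CC(=O)[C:9]1=[N:8][N:6](C)[C@H:2]([C@@H](C)C(F)(F)F)[O:1]1` are C9-O1 and N6-C2; the drawing shows no bond that is lost outright. The step drawn here, read from left to right, is a 1,3-dipolar cycloaddition of a nitrile imine to a carbonyl group. The carbon-oxygen double bond O1-C2 of the aldehyde drops to a single bond. C9-N8 is drawn as a triple bond on the left and as a double bond on the right.

In `CC(=O)[C:9]#[N+:8][N-:6]C` the formal positive charge stands on N8 and the formal negative charge on N6, which also bears a methyl group, while C9 carries an acetyl group. In `C[C@@H](C(F)(F)F)[CH:2]=[O:1]` the carbonyl carbon C2 bears one hydrogen and a stereocentre that holds a methyl group and a trifluoromethyl group. N8 stands between C9 and N6, so the two ends of that chain, C9 and N6, are the atoms that take up O1 and C2. A ring of five atoms results in `CC(=O)[C:9]1=[N:8][N:6](C)[C@H:2]([C@@H](C)C(F)(F)F)[O:1]1`: C9, N8, N6, C2 and O1. In this ring both formal charges are gone, O1 links C2 and C9, C9 keeps the acetyl group, N6 keeps the methyl group, and C2 keeps the side chain with the stereocentre.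

What follows is electronic energy at B3LYP-D3(BJ)/def2-SVP in the gas phase wherever nothing else is named, with each barrier counted from the complex of the two partners. By bond order is meant the Wiberg bond order in the IAO basis. Along the path, the atom pairs to look at are C9 with O1 and N6 with C2. 3% into the stretch of the path in which the bonds change, the electronic energy at B3LYP-D3(BJ)/def2-SVP in the gas phase stands at 4.1 kcal/mol above the complex of the two partners; C9-O1 is 2.63 Å long (bond order 0.03), N6-C2 is 2.43 Å long (0.11).

Where on the path does the transition state lie? The transition state lies at 46% of the stretch of the path in which the bonds change. How far have the two forming bonds come there? The two forming bonds have made 26% of their change in bond order at the transition state, on average: by that measure (under 40% early, over 60% late) it is early; where it lies on the way, in per cent of the stretch, is another measure. Along the path the bonds change in one stage. How high is the transition state? The calculation gives a barrier in electronic energy above the complex of the two partners at B3LYP-D3(BJ)/def2-SVP in the gas phase that comes to 8.8 kcal/mol. Beside it stands a barrier in electronic energy above the complex of the two partners at ωB97M-V/def2-TZVP//B3LYP-D3(BJ)/def2-SVP in the gas phase that comes to 11.0 kcal/mol.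

The atoms to look at again are C9, O1, N6 and C2. 50% into the stretch of the path in which the bonds change, the electronic energy at B3LYP-D3(BJ)/def2-SVP in the gas phase stands at 8.8 kcal/mol above the complex of the two partners; C9-O1 is 2.12 Å long (bond order 0.24), N6-C2 is 2.06 Å long (0.37). At 50% of that stretch the path is not yet at its end: the energy there lies 48.8 kcal/mol above the minimum at the product end of the path. For the whole step the calculation finds a reaction energy of -40.0 kcal/mol in electronic energy between the minima at the two ends of the path at B3LYP-D3(BJ)/def2-SVP in the gas phase.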